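A: Take `CC(C)O[C@H:7]1[CH:9]=[CH:2][CH2:3][S:1]1(=O)=O`. The ring has five members: four carbons and a sulfur, and the sulfur carries two oxo groups.

B: What sits on the atoms next to the sulfur?

A: On one side C7, which bears the isopropoxy group through its oxygen, plus one hydrogen. On the other side C3, a methylene. C9 and C2 complete the ring, each with one hydrogen, and they are joined by the ring's double bond.

B: And what must change to reach the products?

A: C7-S1 and C3-S1 break, and `O=S=O` leaves. Both are ring bonds, so the sulfur goes and a chain of four carbons remains: C7, C9, C2, C3. C7-C9 rises to a double bond, C2-C3 rises to a double bond, and C9-C2 drops to a single bond.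

B: Then both paths have the same list of changing bonds. Where is the fork?

A: In the name of the alkene at C7-C9. The Z-alkene path is `CC(C)O[C@H:7]1[CH:9]=[CH:2][CH2:3][S:1]1(=O)=O>>CC(C)O/[CH:7]=[CH:9]\[CH:2]=[CH2:3].O=[S:1]=O`, ending in `[CH2:3]=[CH:2]/[CH:9]=[CH:7]\OC(C)C`, with the oxygen on C7 and the carbon C2 on the same side of C7-C9. The E-alkene path is `CC(C)O[C@@H:7]1[CH:9]=[CH:2][CH2:3][S:1]1(=O)=O>>CC(C)O/[CH:7]=[CH:9]/[CH:2]=[CH2:3].O=[S:1]=O`, ending in `[CH2:3]=[CH:2]/[CH:9]=[CH:7]/OC(C)C`, with those two on opposite sides. Its reactant is drawn with the other hand at C7, so the two drawn reactants are mirror images, but either enantiomer can take either path.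

B: Two questions are open, then. How high is each barrier, and what separates the two transition states?

A: Begin with the progress of the bonds. For that, the bond orders are of Wiberg's kind, in the IAO basis, at B3LYP-D3(BJ)/def2-SVP. As for the position on the path, the transition state is central in both paths.

B: And the barriers?

A: For the energies, the level is ωB97M-V/def2-TZVP//B3LYP-D3(BJ)/def2-SVP in the gas phase and the energies are given in electronic energy, unless something else is named; a barrier is counted from the reactant at its lowest located minimum. In the calculation, going from the E-alkene path to the Z-alkene path raises the barrier in electronic energy above the reactant at its lowest located minimum at ωB97M-V/def2-TZVP//B3LYP-D3(BJ)/def2-SVP in the gas phase by 1.9 kcal/mol, from 24.6 kcal/mol to 26.5 kcal/mol.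

B: Which path does that leave in front?

A: Set side by side, the E-alkene path is favoured over the Z-alkene path, of the paths computed.

B: Now the transition states. What do the two breaking bonds look like on each path?

A: The two paths are about the same in the mean share of their change in bond order that the two breaking bonds have made, the share of its change in bond order that C7-S1 has made, the share of its change in bond order that C3-S1 has made and the synchronicity, all at the transition state.

B: Within the E-alkene transition state, which of the two breaking bonds has come further?

A: C7-S1 is further along than C3-S1 at the E-alkene transition state. That is the bond at the carbon bearing the isopropoxy group.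

B: What about the two ends of the reaction, the reactant and the separate products?

A: The reaction energy in electronic energy between the separate, relaxed molecules of the two sides at ωB97M-V/def2-TZVP//B3LYP-D3(BJ)/def2-SVP in the gas phase on the E-alkene path, 10.8 kcal/mol, and that on the Z-alkene path, 11.2 kcal/mol, are about the same.

B: And the barriers from the geometry calculation alone?

A: There, the barrier in electronic energy above the reactant at its lowest located minimum at B3LYP-D3(BJ)/def2-SVP in the gas phase on the E-alkene path, 11.8 kcal/mol, is lower than that on the Z-alkene path, 13.8 kcal/mol.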